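`C[C:7](=[CH2:4])/[CH:5]=[CH:9]/COC/[CH:3]=[CH:8]/Cl`

Let me read the structures first. C7 carries a methyl group. It stands between C4, a methylene end, and C5. C4 is double-bonded to C7, and C5 is double-bonded to C9. C9 carries a methylene group, which leads through an ether oxygen and a second methylene group to C3. C3 is double-bonded to C8, and C8 carries the chlorine.

I write the step out: `C[C:7](=[CH2:4])/[CH:5]=[CH:9]/COC/[CH:3]=[CH:8]/Cl>>C[C:7]1=[CH:5][C@H:9]2COC[C@H:3]2[C@H:8](Cl)[CH2:4]1`.

As drawn, from left to right, this step is an intramolecular Diels-Alder reaction.

What must change? C4-C8 forms. C9-C3 forms. C7-C5 rises to a double bond. C4-C7 drops to a single bond, C5-C9 drops to a single bond, and C8-C3 drops to a single bond. The product as drawn holds a six-membered carbon ring fused to a five-membered ring with one oxygen.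

The forecaster reasoned that the C3-C8 double bond would be poorly activated, with no carbonyl or other strongly withdrawing group on it. It expected a barrier above that of a typical activated case. The forecaster pictured the short tether holding C9 and C3 close from the start. It expected C9-C3 to change before C4-C8 along the path. The forecaster reasoned that weak activation and a moderate reaction energy would place the transition state centrally. It expected one stage and no intermediate.

Now the calculation. I fix my terms: what follows is electronic energy at B3LYP-D3(BJ)/def2-SVP in the gas phase, with each barrier counted from the minimum at the reactant end of the path, wherever nothing else is named. Also, by bond order is meant the Wiberg bond order in the IAO basis.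

Where does the transition state lie? The transition state comes at 44% of the stretch of the path in which the bonds change. On its position along the way, the blind forecast that the transition state would be central does not hold: the two forming bonds have made 34% of their change in bond order at the transition state, on average: by that measure (under 40% early, over 60% late) it is early; where it lies on the way, in per cent of the stretch, is another measure.

How high is the climb? The climb comes out as a barrier of 26.5 kcal/mol above the minimum at the reactant end of the path, in electronic energy at ωB97M-V/def2-TZVP//B3LYP-D3(BJ)/def2-SVP in the gas phase. Beside it stands a barrier of 21.6 kcal/mol above the minimum at the reactant end of the path, in electronic energy at B3LYP-D3(BJ)/def2-SVP in the gas phase. The blind forecast of 27.0 kcal/mol for the barrier in electronic energy above the minimum at the reactant end of the path at B3LYP-D3(BJ)/def2-SVP in the gas phase lies 5.4 kcal/mol over the calculated value.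

Next I watch the atoms C4, C8, C9 and C3. 50% into the stretch of the path in which the bonds change, the electronic energy at B3LYP-D3(BJ)/def2-SVP in the gas phase stands at 20.8 kcal/mol above the minimum at the reactant end of the path; C4-C8 is 2.17 Å long (bond order 0.47), C9-C3 is 2.20 Å long (0.42).

How far along are C4-C8 and C9-C3 at the transition state? At the transition state, C4-C8 and C9-C3 are about equally far along. I take each bond on its own now. C4-C8 has made half of its change by 52% of the stretch of the path in which the bonds change. C9-C3 has made half of its change by 55% of that stretch. As for the sequence, the blind forecast that C9-C3 would change before C4-C8 along the path stays open: the calculation does not settle it.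

Back to C4, C8, C9 and C3. 96% into the stretch of the path in which the bonds change, the electronic energy at B3LYP-D3(BJ)/def2-SVP in the gas phase stands at 21.5 kcal/mol below the minimum at the reactant end of the path; C4-C8 is 1.65 Å long (bond order 0.95), C9-C3 is 1.74 Å long (0.89).

The path goes on beyond the point at 96% of that stretch: the energy there is still 21.5 kcal/mol above the minimum at the product end of the path. The calculation gives a -43.0 kcal/mol reaction energy between the minima at the two ends of the path, in electronic energy at B3LYP-D3(BJ)/def2-SVP in the gas phase.

How many stages does the path have? The blind forecast that the path would run in one stage holds: the path has a single stage.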